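`CC[C@@]1(C(=O)OC)C[C@@:8]2(C)[N:9]=[N:3][C@@H:2]1[N:5]=[N:1]2>>CC[C@@]1(C(=O)OC)C[C:8](C)=[N:9][N:3]=[CH:2]1.[N:5]#[N:1]`

`COC(=O)[C@]1(SC)C[C@@:8]2(C)[N:9]=[N:3][C@@H:2]1[N:5]=[N:1]2>>COC(=O)[C@]1(SC)C[C:8](C)=[N:9][N:3]=[CH:2]1.[N:5]#[N:1]`

Taken from left to right as drawn, each of the two reactions is a retro-Diels-Alder loss of dinitrogen from the bridged adduct of an azine and an alkene or allene.

The single change between the two structures is one group: the ethyl member carries an ethyl group where the methylthio member carries a methylthio group, on the ring carbon that also bears the ester group. On the left-hand side of each reaction stands a bridged bicycle. Its bridgeheads are C8, which bears a methyl group, and C2, which bears a hydrogen. Three bridges join them: the nitrogen pair N3 and N9, the nitrogen pair N1 and N5, and a two-carbon bridge made of a methylene group and the substituted carbon. On the right-hand side stand two molecules: dinitrogen and a six-membered ring of four carbons and two nitrogens. For both reactions, two bonds break, C8-N1 and C2-N5, and no bond forms between atoms that are unbonded on the left-hand side. C8-N9 rises to a double bond, C2-N3 rises to a double bond, N3-N9 drops to a single bond, and N1-N5 rises from a double bond to the triple bond of dinitrogen. The carbon that carries the changed group has no changing bond of its own. On the left-hand side it is bonded to the bridgehead C2, and the methylene group separates it from C8. On the right-hand side it is again bonded to C2, now doubly bonded to N3, and the methylene group again separates it from C8, now doubly bonded to N9.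

One definition serves both members: right-hand side less left-hand side, taken between the separate, relaxed molecules of the two sides; reactants and products keep the structures optimised at B3LYP-D3(BJ)/def2-SVP, at whichever level their energy is computed; two reaction energies within 1.0 kcal/mol of each other are too close to call; otherwise the more negative one is named as the lower; the reaction energies compared are electronic ones, for the gas phase.

The ethyl member has a reaction energy of -32.9 kcal/mol at B3LYP-D3(BJ)/def2-SVP, the methylthio member one of -35.3 kcal/mol: a difference of 2.4 kcal/mol, and the methylthio member lies lower.

Taken at ωB97M-V/def2-TZVP, the reaction energy is -36.4 kcal/mol in the ethyl member's case and -37.9 kcal/mol in the methylthio member's: the methylthio member is lower in reaction energy by 1.5 kcal/mol.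

On paper, the methylthio member's reaction forwards and the ethyl member's backwards add up to an exchange, whose energy is the methylthio member's reaction energy less the ethyl member's.

On going from B3LYP-D3(BJ)/def2-SVP to ωB97M-V/def2-TZVP the reaction energy of the ethyl member shifts by -3.5 kcal/mol, the one of the methylthio member by -2.6 kcal/mol: the difference goes from -2.4 kcal/mol to -1.5 kcal/mol, a change of 0.9 kcal/mol.

Within the class (416 counted pairs from 385 reactions), 0.2 kcal/mol is the median size of a difference's change, 3.1 kcal/mol that of a reaction energy's shift; in eight pairs out of ten the change is 0.5 kcal/mol or less; 191 pairs can be ranked at B3LYP-D3(BJ)/def2-SVP, and at ωB97M-V/def2-TZVP the ranking is unchanged in 168, reversed in none and lost, as too close, in 23; this pair was itself counted for the class.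

On a further pair from this class, the difference at B3LYP-D3(BJ)/def2-SVP is kept as the estimate at ωB97M-V/def2-TZVP, with 0.5 kcal/mol either way covering eight cases out of ten; the lower member stays the lower in 168 of 191 pairs that can be ranked; for a single reaction energy the median shift is 3.1 kcal/mol: at least twice a difference's 0.2 kcal/mol; the counts compare one setting with the other and give no verdict on either level.

Carried over unchanged, this pair's difference would be off by 0.9 kcal/mol, outside the 0.5 kcal/mol allowed; and the methylthio member keeps the lower reaction energy from B3LYP-D3(BJ)/def2-SVP to ωB97M-V/def2-TZVP.

How often such an estimate holds was counted on some computed cases of the class; for further cases it may hold less often.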